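The 2-fluorophenyl member: `Fc1ccccc1[C:5]#[N+:3][S-:2].CS[CH:6]=[CH2:4]>>CS[C@@H:6]1[C:5](c2ccccc2F)=[N:3][S:2][CH2:4]1`
The cyanomethyl member: `N#CC[C:5]#[N+:3][S-:2].CS[CH:6]=[CH2:4]>>CS[C@H:6]1[C:5](CC#N)=[N:3][S:2][CH2:4]1`
The two reactions drawn here belong to one class: read from left to right, each is a 1,3-dipolar cycloaddition of a nitrile sulfide to an alkene.

The single change between the two structures is the group on C5: the 2-fluorophenyl member carries a benzene ring there, with fluorine on the ring carbon adjacent to the one bonded to C5, and the cyanomethyl member carries a methylene group that bears a cyano group. In each nitrile sulfide, C5 is triply bonded to N3, which bears a formal positive charge and is bonded to S2, which bears a formal negative charge. Both members share the alkene partner, methyl vinyl sulfide, in which C6 bears the methylthio group and is double bonded to the methylene end C4. No bond breaks outright in either reaction. Two bonds form, C5-C6 and S2-C4. C6-C4 drops to a single bond, and C5-N3 drops to a double bond. The changed group therefore stands directly on a reacting atom, one that gains a bond. Each product is a five-membered ring holding one sulfur, one nitrogen and three carbons. Its ring runs S2, N3, C5, C6, C4, with the changed group on C5 and the methylthio group on C6.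

The numbers compared are electronic energies in the gas phase; either member's barrier starts from the separated molecules; the geometries come from B3LYP-D3(BJ)/def2-SVP for both levels; a gap is called only where it is larger than 1.0 kcal/mol. The barriers at B3LYP-D3(BJ)/def2-SVP are 6.1 kcal/mol for the 2-fluorophenyl member and 2.1 kcal/mol for the cyanomethyl member; between the two lies a gap of 4.0 kcal/mol, the cyanomethyl member being the lower. At ωB97M-V/def2-TZVP one finds a barrier of 10.9 kcal/mol for the 2-fluorophenyl member and of 7.4 kcal/mol for the cyanomethyl member; the cyanomethyl member's is the lower by 3.5 kcal/mol. Between B3LYP-D3(BJ)/def2-SVP and ωB97M-V/def2-TZVP the two barriers move by +4.8 kcal/mol (the 2-fluorophenyl member) and +5.3 kcal/mol (the cyanomethyl member): the gap (the cyanomethyl member's barrier less the 2-fluorophenyl member's) goes from -4.0 kcal/mol to -3.5 kcal/mol and so moves by 0.5 kcal/mol. Across 522 counted pairs of 364 reactions in this class, a single barrier moves by a median of 5.1 kcal/mol, the gap of a pair by a median of 0.4 kcal/mol, signs left aside; eight of ten gaps stay within 0.8 kcal/mol; counted over the 284 pairs whose gap is called at B3LYP-D3(BJ)/def2-SVP: the same order at ωB97M-V/def2-TZVP in 243, the other order in none, too close to call in 41; this pair is among those counted. When a further pair of the class is taken up, the gap at B3LYP-D3(BJ)/def2-SVP stands for the gap at ωB97M-V/def2-TZVP, give or take 0.8 kcal/mol in eight cases of ten; the barriers themselves move at least twice as far: 5.1 kcal/mol in the median against 0.4 kcal/mol; these numbers leave aside how near either level comes to the truth. This pair's own move of the gap, 0.5 kcal/mol, lies within the 0.8 kcal/mol that covers eight cases of ten; the order of the two holds, with the cyanomethyl member the lower at B3LYP-D3(BJ)/def2-SVP as at ωB97M-V/def2-TZVP.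

How often such an estimate holds was counted on some computed cases of the class; for further cases it may hold less often.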